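`Clc1cccc([N:8]=[N+:1]=[N-:7])c1.N#C[C:4]#[C:6]C#N`

Two bonds have to be made, N8-C4 and N7-C6, and none has to be broken, in the reaction as drawn: `Clc1cccc([N:8]=[N+:1]=[N-:7])c1.N#C[C:4]#[C:6]C#N>>N#C[c:4]1[n:8](-c2cccc(Cl)c2)[n:1][n:7][c:6]1C#N`. Read the labels with suspicion. N8 carries the chlorinated phenyl ring, N1 is the central atom of the azide, and N7 is its terminal atom. C4 and C6 are the two carbons of the triple bond, and each bears a cyano group. The drawn product holds a five-membered ring of three nitrogens and two carbons. In the product N8 is bonded to C4 and N7 to C6, with N1 between N8 and N7. N1-N7 and C4-C6 are old bonds, and both stand in that ring in the product. As drawn, from left to right, this step is a 1,3-dipolar cycloaddition of an azide to an alkyne.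

The drawing says which atoms end up joined; it says nothing on how high the path runs or when each bond appears. Before any bond is judged, the terms have to be pinned down. The charges are IAO charges and the bond orders are of Wiberg's kind, in the IAO basis. The energies need the same care. Here the level is B3LYP-D3(BJ)/def2-SVP in the gas phase, energies are told in electronic energy and a barrier is measured from the complex of the two partners, save where something else is named.

How long are N8-C4 and N7-C6 on the climb? 25% into the stretch of the path in which the bonds change, the electronic energy at B3LYP-D3(BJ)/def2-SVP in the gas phase stands at 17.3 kcal/mol above the complex of the two partners; N8-C4 is 2.22 Å long (bond order 0.21), N7-C6 is 2.27 Å long (0.20). Where does the transition state lie along this path? The transition state comes at 35% of the stretch of the path in which the bonds change. How high does that saddle point stand? The calculation arrives at a barrier that comes to 18.3 kcal/mol above the complex of the two partners, in electronic energy at B3LYP-D3(BJ)/def2-SVP in the gas phase. Right beside it stands a barrier that comes to 20.3 kcal/mol above the complex of the two partners, in electronic energy at ωB97M-V/def2-TZVP//B3LYP-D3(BJ)/def2-SVP in the gas phase.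

Which of the two new bonds, N8-C4 or N7-C6, has come further at that saddle point? N8-C4 and N7-C6 are about equally far along at the transition state. Is that transition state early or late, and by which measure? Early or late is judged here by the bond orders: on average the two forming bonds have come 23% of their way at the transition state (early under 40%, late over 60%), which makes it early; the place on the way, in per cent of the stretch, is a second measure. Do N7-C6 and N8-C4 change together, or one after the other, over the path as a whole? Along the path N7-C6 and N8-C4 change together. Along the path the bonds change in one stage.

And what stands at N8 and C4, and at N7 and C6, once the saddle point is behind? 50% into the stretch of the path in which the bonds change, the electronic energy at B3LYP-D3(BJ)/def2-SVP in the gas phase stands at 14.8 kcal/mol above the complex of the two partners; N8-C4 is 1.98 Å long (bond order 0.49), N7-C6 is 1.97 Å long (0.53). At 50% of that stretch the path is not yet at its end: the energy there lies 74.0 kcal/mol above the minimum at the product end of the path. Overall, the calculation closes on a reaction energy that comes to -59.2 kcal/mol between the minima at the two ends of the path, in electronic energy at B3LYP-D3(BJ)/def2-SVP in the gas phase.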